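Which bonds change in this rearrangement, and how high is its barrier?

Start with the reactant as drawn, `CC(C)(C)[C:9]([N:3](C)[CH2:1][CH:4]=[CH2:8])=[CH2:2]`. The nitrogen N3 carries three carbon groups: a methyl group, the methylene carbon C1 of an allyl chain, and the alkene carbon C9. C9 bears a tert-butyl group and is doubly bonded to the terminal methylene carbon C2. Along the allyl chain, C1 is joined to C4, which carries one hydrogen, and C4 is doubly bonded to the terminal methylene carbon C8. Now read the atoms as one chain: C2, C9, N3, C1, C4, C8. That is six atoms in a row, with a double bond at each end and a carbon-nitrogen single bond between N3 and C1 in the middle. The two ends, C2 and C8, are unbonded in the reactant.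

Now the product as drawn, `CC(C)(C)/[C:9](=[N:3]/C)[CH2:2][CH2:8][CH:4]=[CH2:1]`. C9 keeps its tert-butyl group and is doubly bonded to N3, which keeps its methyl group. From C9 a chain runs through C2 and C8 to C4, and C4 and C1 make up a terminal double bond.

Set the two structures side by side and the changes can be read off. C2-C8 forms. N3-C1 breaks. Around the nitrogen, C9-N3 rises to a double bond, and C2-C9 drops to a single bond. In the allyl part, C1-C4 rises to a double bond, and C4-C8 drops to a single bond. The allyl chain is attached to N3 through C1 in the reactant and to C2 through C8 in the product. At the saddle point the reacting atoms form a ring of six atoms, in a boat shape. That saddle point is the one your question is about.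

Each number in a solvent rests on single points at the gas-phase geometries, in electronic energy at B3LYP-D3(BJ)/def2-SVP, and is set against the gas phase; the barrier is counted from the minimum at the reactant end of the path; up to 0.5 kcal/mol counts as about the same. For this shift of the allyl chain, the calculation arrives at a barrier of 38.0 kcal/mol in the gas phase. The conductor-like model lowers the barrier by 0.6 kcal/mol in acetonitrile and lowers it by 0.3 kcal/mol in toluene: the second counts as about the same as in the gas phase. SMD lowers the barrier by 0.4 kcal/mol in acetonitrile and lowers it by 0.1 kcal/mol in toluene: both count as about the same as in the gas phase. The conductor-like model and SMD lie within 0.5 kcal/mol of each other in the barrier, for each solvent. By charge is meant the IAO charge. The labelled atoms as drawn are the six chain atoms C2, C9, N3, C1, C4 and C8: at them C2-C8 forms, N3-C1 breaks, C9-N3 rises to a double bond, C1-C4 rises to a double bond, C2-C9 drops to a single bond, and C4-C8 drops to a single bond. The labelled atoms bear about as much charge, whatever its sign, at the transition state as at the reactant end of the path. Of every 100 steps computed alike whose labelled atoms bear about as much charge, signs aside, at the transition state, acetonitrile in the conductor-like model lowers the barrier in 54, leaves it about the same in 33 and raises it in 13: this step is one of the 54 with the lower barrier; in SMD acetonitrile leaves this step's barrier about the same.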